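`C[C@@H:5](c1cccnc1)/[CH:3]=[CH:6]\[CH:8]=[CH2:7]`

The saturated carbon C5 carries a methyl group, a pyridyl ring and the hydrogen H5, and it is bonded to C3 at the head of an open chain. C3 is doubly bonded to C6, with C5 and C8 cis across that double bond. C6 is singly bonded to C8, and C8 is doubly bonded to the terminal methylene carbon C7. The two reactants are drawn as `[CH2:7]=[CH:8]/[CH:6]=[CH:3]\[C@@H:5](C)c1cccnc1` and `[CH2:7]=[CH:8]/[CH:6]=[CH:3]\[C@H:5](C)c1cccnc1`. These drawings differ in the configuration at C5 and nowhere else: they are mirror images, and either enantiomer can take either path.

Both paths change the same bonds, as `C[C@@H:5](c1cccnc1)/[CH:3]=[CH:6]\[CH:8]=[CH2:7]>>C/[C:5](c1cccnc1)=[CH:3]\[CH:6]=[CH:8]/[CH3:7]` and `C[C@H:5](c1cccnc1)/[CH:3]=[CH:6]\[CH:8]=[CH2:7]>>C/[C:5](c1cccnc1)=[CH:3]/[CH:6]=[CH:8]\[CH3:7]` set out. H5-C5 breaks and H5-C7 forms. C5-C3 rises to a double bond and C3-C6 drops to a single bond. C6-C8 rises to a double bond and C8-C7 drops to a single bond. The fork therefore concerns geometry alone. The EZ-alkenes path ends in `[CH3:7]/[CH:8]=[CH:6]\[CH:3]=[C:5](/C)c1cccnc1` and the ZZ-alkenes path ends in `[CH3:7]/[CH:8]=[CH:6]\[CH:3]=[C:5](\C)c1cccnc1`. In both products C3 and C7 stand cis across the C6-C8 double bond. The products differ about the C5-C3 double bond: in the EZ-alkenes product the methyl group stands cis to C6, and in the ZZ-alkenes product the pyridyl ring does.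

From the structures one would expect the group that ends up cis to C6 to point inward at the transition state. The forecaster reasoned, mistakenly, that a group placed there would be pressed against the hydrogen on C3; in fact the inward position points away from that hydrogen. The forecaster thought that a methyl group would tolerate that position better than a pyridyl ring, which would have to twist out of conjugation with the forming double bond. The forecaster reasoned that a pyridyl ring on the outside could stay coplanar with the new diene. The forecaster expected that the EZ-alkenes path would have the lower barrier.

Energies are given in electronic energy at ωB97M-V/def2-TZVP//B3LYP-D3(BJ)/def2-SVP in the gas phase, unless something else is named, and a barrier is counted from the reactant at its lowest located minimum. The blind forecast that the EZ-alkenes path would have the lower barrier does not hold: the barrier in electronic energy above the reactant at its lowest located minimum at ωB97M-V/def2-TZVP//B3LYP-D3(BJ)/def2-SVP in the gas phase on the ZZ-alkenes path, 37.7 kcal/mol, and that on the EZ-alkenes path, 37.1 kcal/mol, are about the same. Read as a gap, the barrier in electronic energy above the reactant at its lowest located minimum at ωB97M-V/def2-TZVP//B3LYP-D3(BJ)/def2-SVP in the gas phase of the EZ-alkenes path and that of the ZZ-alkenes path lie 0.6 kcal/mol apart, which counts as about the same. The EZ-alkenes path and the ZZ-alkenes path lie too close to name a winner.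

The two saddle points themselves come next. The charges are IAO charges and the bond orders are of Wiberg's kind, in the IAO basis, at B3LYP-D3(BJ)/def2-SVP. As for where each saddle point stands on its path, the transition state is central in both paths. For the hydrogen in transit, at the EZ-alkenes transition state, H5-C5 and H5-C7 are about equally far along. Turning to the other path, at the ZZ-alkenes transition state, H5-C5 and H5-C7 are about equally far along. Set beside each other, the two paths are about the same in the mean share of their change in bond order that the two forming and breaking bonds have made, the charge on H5, the charge on C5, the charge on C7 and the synchronicity, all at the transition state.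

Beyond the saddle points lie the two products. For the step as a whole, the reaction energy in electronic energy between the separate, relaxed molecules of the two sides at ωB97M-V/def2-TZVP//B3LYP-D3(BJ)/def2-SVP in the gas phase on the ZZ-alkenes path, -5.1 kcal/mol, and that on the EZ-alkenes path, -4.9 kcal/mol, are about the same. The two saddle points can also be set against each other in a second way, and the barrier in electronic energy above the reactant at its lowest located minimum at B3LYP-D3(BJ)/def2-SVP in the gas phase on the ZZ-alkenes path, 33.3 kcal/mol, and that on the EZ-alkenes path, 32.7 kcal/mol, are about the same.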